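Look first at what you are given: `CCC(=O)[N-:1][N+:3](C)=[CH2:8].FC[C:6]#[CH:7]>>CCC(=O)[N:1]1[N:3](C)[CH2:8][CH:7]=[C:6]1CF`. What sits on the reacting atoms? N1 carries a formal negative charge and an acyl group. N3, its neighbour, carries a formal positive charge and a methyl group, and it is double-bonded to the methylene end, C8. In the other molecule, C7 is the terminal alkyne carbon with its hydrogen, and C6 bears a fluoromethyl group.

The step drawn here, read from left to right, is a 1,3-dipolar cycloaddition of an azomethine imine to an alkyne.

Which bonds have to change? Two bonds form, C8-C7 and N1-C6, and a five-membered ring closes. C8-N3 drops to a single bond, and the ring as drawn has a double bond at C7-C6.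

How high should the barrier be? The forecaster reasoned that the acyl group on N1 would spread the negative charge into the carbonyl and raise the barrier. It judged that the fluoromethyl group would offer no conjugation and that the alkyne would stay an unactivated partner. And how much energy should the step release? The forecaster argued that the charge separation of the dipole would vanish in a neutral ring and that this would add driving force.

Now you need a convention. What follows is electronic energy at ωB97M-V/def2-TZVP on geometries from B3LYP-D3(BJ)/def2-SVP in the gas phase, with each barrier counted from the separated molecules, wherever nothing else is named. The calculation finds a barrier of 10.8 kcal/mol above the separated molecules, in electronic energy at ωB97M-V/def2-TZVP//B3LYP-D3(BJ)/def2-SVP in the gas phase. The blind forecast of 16.0 kcal/mol for the barrier in electronic energy above the separated molecules at ωB97M-V/def2-TZVP//B3LYP-D3(BJ)/def2-SVP in the gas phase lies 5.2 kcal/mol over the calculated value.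

What happens if you keep the structures and change the level? With the saddle point and the minima on both sides kept as optimised at B3LYP-D3(BJ)/def2-SVP, the barrier in electronic energy above the separated molecules in the gas phase comes to 5.6 kcal/mol at B3LYP-D3(BJ)/def2-SVP, 9.7 kcal/mol at M06-2X/6-311+G(d,p), 10.0 kcal/mol at ωB97X-D/6-311+G(d,p) and 10.8 kcal/mol at ωB97M-V/def2-TZVP. Take the shifts one at a time: going from B3LYP-D3(BJ)/def2-SVP to M06-2X/6-311+G(d,p)//B3LYP-D3(BJ)/def2-SVP, in electronic energy in the gas phase, raises the barrier, counted from the separated molecules, by 4.1 kcal/mol. Next, going from B3LYP-D3(BJ)/def2-SVP to ωB97X-D/6-311+G(d,p)//B3LYP-D3(BJ)/def2-SVP, in electronic energy in the gas phase, raises the barrier, counted from the separated molecules, by 4.4 kcal/mol.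

And what does a continuum around the molecules do? Four calculations speak to that. Here, going from the gas phase to a conductor-like polarizable continuum model of acetonitrile at B3LYP-D3(BJ)/def2-SVP, in electronic energy, raises the barrier, counted from the separated molecules, by 2.1 kcal/mol. Then, going from the gas phase to the SMD (solvation model based on density) continuum model of acetonitrile at B3LYP-D3(BJ)/def2-SVP, in electronic energy, raises the barrier, counted from the separated molecules, by 1.3 kcal/mol. With the other solvent, going from the gas phase to a conductor-like polarizable continuum model of toluene at B3LYP-D3(BJ)/def2-SVP, in electronic energy, raises the barrier, counted from the separated molecules, by 1.2 kcal/mol. Finally, going from the gas phase to the SMD (solvation model based on density) continuum model of toluene at B3LYP-D3(BJ)/def2-SVP, in electronic energy, moves the barrier, counted from the separated molecules, by 0.6 kcal/mol: the two values count as about the same.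

Where does the step lead? The path has a reaction energy that comes to -57.8 kcal/mol between the minima at the two ends of the path, in electronic energy at ωB97M-V/def2-TZVP//B3LYP-D3(BJ)/def2-SVP in the gas phase. The step shows a reaction energy that comes to -58.2 kcal/mol between the minima at the two ends of the path, in electronic energy at B3LYP-D3(BJ)/def2-SVP in the gas phase. The molecules give a reaction energy that comes to -66.8 kcal/mol between the separate, relaxed molecules of the two sides, in electronic energy at ωB97M-V/def2-TZVP//B3LYP-D3(BJ)/def2-SVP in the gas phase. The blind forecast of -52.0 kcal/mol for the reaction energy in electronic energy between the separate, relaxed molecules of the two sides at ωB97M-V/def2-TZVP//B3LYP-D3(BJ)/def2-SVP in the gas phase lies 14.8 kcal/mol over the calculated value.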